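Bonds to make in `FC(F)(F)[C:10]([CH:4]=[C:8]=[O:1])=[O:7].C[C:3]#[CH:5]>>C[c:3]1[c:8](=[O:1])[cH:4][c:10](C(F)(F)F)[o:7][cH:5]1`: O7-C5 and C8-C3; bonds to break outright: none.

The step drawn here, read from left to right, is a [4+2] cycloaddition of an alpha-oxoketene with an alkyne to a 4H-pyran-4-one.

The oxoketene `FC(F)(F)[C:10]([CH:4]=[C:8]=[O:1])=[O:7]` is a short open chain: O1 double-bonded to C8, C8 double-bonded to C4, C4 singly bonded to C10, and C10 double-bonded to O7. C8 is the central ketene carbon. C4 carries one hydrogen, and C10 carries the trifluoromethyl group. The alkyne `C[C:3]#[CH:5]` is propyne, with C3 and C5 joined by the triple bond: C3 bears the methyl group, and C5, the terminal carbon, bears one hydrogen. O7 bonds to the hydrogen-bearing alkyne carbon C5, and C8 bonds to the methyl-bearing C3. In `C[c:3]1[c:8](=[O:1])[cH:4][c:10](C(F)(F)F)[o:7][cH:5]1` this closes a six-membered ring, with O7, C10, C4, C8, C3 and C5 in turn. Within it, C10-C4 rises to a double bond, O7-C10 drops to a single bond, C4-C8 drops to a single bond, and C5-C3 goes from triple to double. O1 stands on C8 as the carbonyl oxygen of the ring.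

Barriers are heights above the separated molecules; one level serves throughout, B3LYP-D3(BJ)/def2-SVP, and the energies are electronic; no structure was relaxed in a solvent model: each such model acts on the gas-phase geometries as they are. This step has a barrier of 14.6 kcal/mol in the gas phase and one of 16.3 kcal/mol in a conductor-like polarizable continuum model of toluene: a change of +1.7 kcal/mol. Looking at all 277 counted steps of this class, this change of medium moves the barrier by +1.4 kcal/mol in the median; +0.8 kcal/mol to +1.8 kcal/mol covers eight of ten steps; this step belongs to those counted and lies within that span. For a further step that belongs to this class, the barrier in the gas phase plus 1.4 kcal/mol serves as the estimate of the one in the conductor-like model of toluene, the margin being 0.6 kcal/mol, the span's greatest distance from the median; the margin speaks of the shift alone and leaves open whether the continuum model is right. Taking this step as the case, 14.6 kcal/mol plus 1.4 kcal/mol is 16.0 kcal/mol, beside 16.3 kcal/mol computed in the conductor-like model of toluene; the gap, 0.3 kcal/mol, lies inside the margin; without the 1.4 kcal/mol of the rule the gap is 1.7 kcal/mol. With the geometries unchanged, a better level, ωB97M-V/def2-TZVP, gives this step a gas-phase barrier of 22.8 kcal/mol.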